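`O=C1CC[N+:3](=[CH2:6])[N-:8]1.C[C:2]#[C:1]C(F)(F)F`

Among the groups at the reacting atoms, the drawing shows a methylene end at C6, a carbonyl group beside N8, a methyl group on C2 and a trifluoromethyl group on C1: `O=C1CC[N+:3](=[CH2:6])[N-:8]1.C[C:2]#[C:1]C(F)(F)F>>C[C:2]1=[C:1](C(F)(F)F)[CH2:6][N:3]2CCC(=O)[N:8]21`. The step drawn here, read from left to right, is a 1,3-dipolar cycloaddition of an azomethine imine to an alkyne. The azomethine imine `[CH2:6]=[N+:3]1CCC(=O)[N-:8]1` is a five-membered ring of a carbonyl carbon, two further methylene carbons and two adjacent nitrogens. N3 bears the formal positive charge and a double bond to the exocyclic carbon C6, while N8 bears the formal negative charge and is bonded to N3 and to the carbonyl carbon. The alkyne `C[C:2]#[C:1]C(F)(F)F` is an open chain in which the triple bond joins C1 and C2. The product `C[C:2]1=[C:1](C(F)(F)F)[CH2:6][N:3]2CCC(=O)[N:8]12` has no formal charges and consists of two five-membered rings sharing both nitrogens. C6-C1 is a new bond, tying the methylene end to the carbon that bears the trifluoromethyl group. N8-C2 is the other new bond, tying the formerly negative nitrogen to the carbon that bears the methyl group. C6-N3 drops to a single bond, and C1-C2 is a double bond in the product. The drawing shows no pair of atoms losing its bond. Electronic energies in the gas phase are used throughout; the two levels differ in how the energy is computed, not in the structures: the geometries are those of B3LYP-D3(BJ)/def2-SVP; each reaction energy is taken between the separate, relaxed molecules of the two sides. At B3LYP-D3(BJ)/def2-SVP this step's reaction energy is -66.1 kcal/mol; at ωB97M-V/def2-TZVP it is -64.0 kcal/mol, a shift of +2.1 kcal/mol. Among the 448 steps counted for this class, the median shift is +1.9 kcal/mol and eight of ten fall between +0.8 kcal/mol and +3.0 kcal/mol; this step is among those counted and lies inside that span. For a further step in this class, the reaction energy at ωB97M-V/def2-TZVP is estimated as the one at B3LYP-D3(BJ)/def2-SVP plus 1.9 kcal/mol; 1.1 kcal/mol is the margin, that span's farthest reach from its median; that margin is on the change of level alone; in this class the margin exceeds half of the median shift (1.1 kcal/mol against 1.9 kcal/mol): eight of ten counted steps shift the same way, by anything from +0.8 kcal/mol to +3.0 kcal/mol, so the rule gives the direction rather than the size. Worked on this step, -66.1 kcal/mol plus 1.9 kcal/mol makes -64.2 kcal/mol; the value computed at ωB97M-V/def2-TZVP is -64.0 kcal/mol, a gap of 0.2 kcal/mol, inside the margin; the rule aside, 2.1 kcal/mol separates the value at B3LYP-D3(BJ)/def2-SVP from the value at ωB97M-V/def2-TZVP.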